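Let us put the step on the board and read it: `N#Cc1cccc([C:6](=[CH2:4])/[CH:9]=[CH:3]\[CH:5]=[CH:1]/[CH3:11])c1>>N#Cc1cccc(/[C:6]([CH3:4])=[CH:9]/[CH:3]=[CH:5]\[CH:1]=[CH2:11])c1`. C6 carries a benzene ring, and that ring bears a cyano group meta to the chain. Bonded to C6 is C4, a methylene end. At the other end of the chain, C11 is a methyl carbon on C1, and it holds H11. Between these ends the chain runs through C9, C3 and C5, and we see double bonds drawn at C6-C4, C3-C9 and C1-C5.

Now we read off what has to change. H11-C4 forms and H11-C11 breaks. C6-C4, C3-C9 and C1-C5 each drop to a single bond, while C9-C6, C5-C3 and C11-C1 each rise to a double bond.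

As drawn, from left to right, this step is a [1,7]-sigmatropic hydrogen shift.

So how high is the barrier of this step? And when we say "the barrier", which number do we mean? How far does that number move when we change the kind of energy, or the level?

Barriers are counted from the reactant at its lowest located minimum; unless something else is named they are given in electronic energy, in the gas phase, at ωB97M-V/def2-TZVP//B3LYP-D3(BJ)/def2-SVP. Our starting figure for the saddle point is a 25.6 kcal/mol barrier in electronic energy above the reactant at its lowest located minimum at ωB97M-V/def2-TZVP//B3LYP-D3(BJ)/def2-SVP in the gas phase.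

Let us walk through the kinds of energy. With zero-point energy included, the calculation places the saddle point at a 23.4 kcal/mol barrier in electronic energy with zero-point energy above the reactant at its lowest located minimum at ωB97M-V/def2-TZVP//B3LYP-D3(BJ)/def2-SVP in the gas phase. We note the shift as well: going from electronic energy to electronic energy with zero-point energy at B3LYP-D3(BJ)/def2-SVP in the gas phase lowers the barrier, counted from the reactant at its lowest located minimum, by 2.3 kcal/mol.

Enthalpy is next on the board, with a 22.4 kcal/mol barrier in enthalpy above the reactant at its lowest located minimum at ωB97M-V/def2-TZVP//B3LYP-D3(BJ)/def2-SVP in the gas phase. Beside it we write that going from electronic energy to enthalpy at B3LYP-D3(BJ)/def2-SVP in the gas phase lowers the barrier, counted from the reactant at its lowest located minimum, by 3.3 kcal/mol.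

For free energy we have a 25.3 kcal/mol barrier in free energy (harmonic, 1 atm) above the reactant at its lowest located minimum at ωB97M-V/def2-TZVP//B3LYP-D3(BJ)/def2-SVP in the gas phase. We note too that going from electronic energy to free energy (harmonic, 1 atm) at B3LYP-D3(BJ)/def2-SVP in the gas phase moves the barrier, counted from the reactant at its lowest located minimum, by 0.4 kcal/mol, which counts as about the same. Treating the low modes after Grimme, we arrive at a 24.6 kcal/mol barrier in free energy (low modes after Grimme, 1 atm) above the reactant at its lowest located minimum at ωB97M-V/def2-TZVP//B3LYP-D3(BJ)/def2-SVP in the gas phase.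

For a dissolved species, the standard state of a free energy is the fixed concentration at which that species is taken to be present. Switching to that footing, we write a 25.3 kcal/mol barrier in free energy (harmonic, 1 M) above the reactant at its lowest located minimum at ωB97M-V/def2-TZVP//B3LYP-D3(BJ)/def2-SVP in the gas phase. Its partner with the Grimme treatment is a 24.6 kcal/mol barrier in free energy (low modes after Grimme, 1 M) above the reactant at its lowest located minimum at ωB97M-V/def2-TZVP//B3LYP-D3(BJ)/def2-SVP in the gas phase. Going from electronic energy to free energy (harmonic, 1 M) at B3LYP-D3(BJ)/def2-SVP in the gas phase moves the barrier, counted from the reactant at its lowest located minimum, by 0.4 kcal/mol, which counts as about the same.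

Now we keep the geometries and change the level. On the geometries optimised at B3LYP-D3(BJ)/def2-SVP, the saddle point's and those of the minima on both sides, the barrier in electronic energy above the reactant at its lowest located minimum in the gas phase comes to 19.0 kcal/mol at B3LYP-D3(BJ)/def2-SVP, 21.0 kcal/mol at B3LYP/6-31G(d), 22.6 kcal/mol at M06-2X/6-31G(d), 23.7 kcal/mol at M06-2X/def2-TZVP and 25.6 kcal/mol at ωB97M-V/def2-TZVP. Taking the levels one at a time, set against B3LYP-D3(BJ)/def2-SVP, B3LYP/6-31G(d)//B3LYP-D3(BJ)/def2-SVP raises the barrier, counted from the reactant at its lowest located minimum, by 2.0 kcal/mol, both in electronic energy in the gas phase. Next, set against B3LYP-D3(BJ)/def2-SVP, M06-2X/6-31G(d)//B3LYP-D3(BJ)/def2-SVP raises the barrier, counted from the reactant at its lowest located minimum, by 3.6 kcal/mol, both in electronic energy in the gas phase. Finally, set against B3LYP-D3(BJ)/def2-SVP, M06-2X/def2-TZVP//B3LYP-D3(BJ)/def2-SVP raises the barrier, counted from the reactant at its lowest located minimum, by 4.7 kcal/mol, both in electronic energy in the gas phase.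

Where does the step lead? The path closes with a reaction energy in electronic energy between the minima at the two ends of the path at B3LYP-D3(BJ)/def2-SVP in the gas phase that comes to 0.3 kcal/mol. The step ends with a reaction energy in electronic energy between the minima at the two ends of the path at ωB97M-V/def2-TZVP//B3LYP-D3(BJ)/def2-SVP in the gas phase that comes to 1.2 kcal/mol.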